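The bonds to be made and broken stand in the drawn reaction: `FC(F)(F)c1ccc([N:8]=[N+:1]=[N-:9])cc1.C[C:3]#[C:6]Br>>C[c:3]1[n:8](-c2ccc(C(F)(F)F)cc2)[n:1][n:9][c:6]1Br`. The step drawn here, read from left to right, is a 1,3-dipolar cycloaddition of an azide to an alkyne. Two bonds form, N8-C3 and N9-C6, and no bond is drawn to break.

The azide, `FC(F)(F)c1ccc([N:8]=[N+:1]=[N-:9])cc1`, is a benzene ring with two substituents para to one another: a trifluoromethyl group and a chain of three nitrogen atoms. N8 is the nitrogen attached to the ring carbon, and a double bond joins it to N1, which carries the formal positive charge. A second double bond joins N1 to N9, the terminal nitrogen, which carries the formal negative charge. N8 and N9 are the two ends of this chain, and N1 stands between them and takes on no new partner.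

The alkyne, `C[C:3]#[C:6]Br`, is a chain of three carbon atoms ending in a bromine atom. A triple bond joins C3 and C6, C3 carries a methyl group, and C6 carries the bromine atom. Neither alkyne carbon bears hydrogen.

The labels fix the pairing as drawn: N8, the nitrogen that bears the aryl ring, meets C3, the carbon that bears the methyl group, and the terminal N9 meets C6, the carbon that bears the bromine atom. The methyl group, the bromine atom and the aryl ring each stay on their atoms.

What is new in the product, `C[c:3]1[n:8](-c2ccc(C(F)(F)F)cc2)[n:1][n:9][c:6]1Br`, is a five-membered triazole ring made up of N8, N1, N9, C6 and C3. C3-C6, drawn as a triple bond in the alkyne, and N1-N9, drawn as a double bond in the azide, are both ring bonds in this product.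

Both barriers count from the separated molecules, at B3LYP-D3(BJ)/def2-SVP, with geometries and harmonic frequencies of that level, as ideal gases at 298.15 K and 1 atm each; in this class two molecules meet at the saddle point. Added here are the changes in zero-point energy and thermal enthalpy and the entropy term, which is minus the temperature times the change in entropy. A correction of +11.9 kcal/mol leads from 16.2 kcal/mol in electronic energy to 28.1 kcal/mol in free energy. By itself the entropy term is +11.7 kcal/mol: two molecules that moved freely are one unit at the saddle point, and that motion is now vibration. 132 reactions counted for the class: a median correction of +12.4 kcal/mol, four in five between +11.5 kcal/mol and +14.1 kcal/mol; here it lies inside that range. Adding 12.4 kcal/mol to the electronic barrier of each of these reactions gave the one in free energy to within 1.7 kcal/mol in at least four cases in five: the margin to keep. Here: 16.2 kcal/mol plus 12.4 kcal/mol makes 28.6 kcal/mol, against 28.1 kcal/mol computed: 0.5 kcal/mol apart, inside the margin.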